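The drawn structures fix what is at stake in this case. In `[CH2:6]=[CH:2][CH:1]=[CH2:5].CC(=O)OC[CH:9]=[O:4]>>CC(=O)OC[C@H:9]1[CH2:6][CH:2]=[CH:1][CH2:5][O:4]1` the two ends of the diene, C5 and C6, are both methylene ends, and the aldehyde carbon C9 bears the acetoxymethyl group. That reaction is the hydrogen member of the pair. The chloro member replaces one hydrogen on C5 by chlorine, giving the partner `Cl/[CH:5]=[CH:1]/[CH:2]=[CH2:6]`, while the aldehyde `CC(=O)OC[CH:9]=[O:4]` stays the same. Both members form the same two bonds, C6-C9 and C5-O4, and the product of each holds a ring of six atoms. The group that varies stands on C5, an atom that gains a bond. Both transition states discussed here are exo.

The forecaster reasoned that C6 would attack the carbonyl carbon C9 first and that positive charge would build on C5. The forecaster expected the lone pairs of chlorine to feed into that charge. It reasoned that the inductive pull of chlorine should slow the attack at C6. The forecaster judged that the lone pairs would outweigh this pull. The forecaster concluded that the chloro member should have the lower barrier, and it guessed the size of the gap.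

What follows is electronic energy at ωB97M-V/def2-TZVP on geometries from B3LYP-D3(BJ)/def2-SVP in the gas phase, with each barrier counted from the separated molecules, wherever nothing else is named. On the ordering of the two members, the blind forecast that the chloro member would have the lower barrier holds: the barrier in electronic energy above the separated molecules at ωB97M-V/def2-TZVP//B3LYP-D3(BJ)/def2-SVP in the gas phase for the hydrogen member, 25.9 kcal/mol, is higher than that for the chloro member, 24.8 kcal/mol. The blind forecast of 1.5 kcal/mol for the gap by which the chloro member would lie below the other, both barriers taken in electronic energy above the separated molecules at ωB97M-V/def2-TZVP//B3LYP-D3(BJ)/def2-SVP in the gas phase, came out 0.4 kcal/mol too large, which counts as a hit. With chlorine on C5, the barrier in electronic energy above the separated molecules at ωB97M-V/def2-TZVP//B3LYP-D3(BJ)/def2-SVP in the gas phase of the chloro member lies 1.1 kcal/mol below that of the hydrogen member.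

The transition states of the two members come next. Bond orders are Wiberg bond orders in the IAO basis, at B3LYP-D3(BJ)/def2-SVP. The group sits on C5. The bond to ask about now is C5-O4, the new bond at that carbon. In the calculation, the share of its change in bond order that C5-O4 has made at the transition state of the chloro member, 30%, is smaller than that at the transition state of the hydrogen member, 36%.

The other new bond, C6-C9, joins the methylene end C6, which is the same in both members, to C9. The two members are about the same in the mean share of their change in bond order that the two forming bonds have made and the share of its change in bond order that C6-C9 has made, all at the transition state. Within the chloro member, at the transition state of the chloro member, C5-O4 is less advanced than C6-C9. How evenly the two forming bonds change is given by the synchronicity, and the synchronicity at the transition state of the hydrogen member, 0.89, is larger than that at the transition state of the chloro member, 0.77.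

The step ends at the ring product of each member, `CC(=O)OC[C@H]1CC=CCO1` and `CC(=O)OC[C@H]1CC=C[C@H](Cl)O1`, and the reaction energy in electronic energy between the separate, relaxed molecules of the two sides at ωB97M-V/def2-TZVP//B3LYP-D3(BJ)/def2-SVP in the gas phase for the chloro member, -33.9 kcal/mol, is lower than that for the hydrogen member, -27.8 kcal/mol. Last comes the pair of barriers from the geometry calculation itself: the barrier in electronic energy above the separated molecules at B3LYP-D3(BJ)/def2-SVP in the gas phase for the hydrogen member, 19.9 kcal/mol, and that for the chloro member, 19.3 kcal/mol, are about the same.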